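Bonds to make and bonds to break, by label, in `[CH3:1][OH:3].C/[N:6]=[CH:8]/CCc1ccccc1>>[CH2:1]=[O:3].C[NH:6][CH2:8]CCc1ccccc1`: H1-C8 and H3-N6 form, H1-C1 and O3-H3 break. As drawn, from left to right, this step is an uncatalysed transfer of two hydrogens from an alcohol to an imine.

The alcohol is methanol, `[CH3:1][OH:3]`. C1 carries three hydrogens, H1 among them, and is joined to O3; O3 carries H3 and has C1 as its one other neighbour. The imine is `C/[N:6]=[CH:8]/CCc1ccccc1`, and its reacting unit is the double bond between C8 and N6. N6 bears a methyl group and no hydrogen. C8 bears one hydrogen and a chain of two methylene groups that ends in a phenyl ring. That ring has six carbons, all unlabelled, and none of its bonds changes.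

Each moving hydrogen changes partner: H1 goes from carbon to carbon, C1 to C8, and H3 goes from oxygen to nitrogen, O3 to N6. The two hydrogens start on bonded neighbours, C1 and O3, and end on bonded neighbours, C8 and N6. No bond joins a heavy atom of the alcohol to a heavy atom of the imine on either side of the arrow, and no carbon-carbon bond changes.

New in `[CH2:1]=[O:3]`, formaldehyde: C1-O3 rises to a double bond, and C1 keeps two hydrogens. New in `C[NH:6][CH2:8]CCc1ccccc1`, a secondary amine: C8-N6 drops to a single bond, N6 now bears the former H3, and C8 bears the former H1 as a second hydrogen.

Counted from the separated molecules: electronic energies, gas phase, geometries from B3LYP-D3(BJ)/def2-SVP throughout. 28.8 kcal/mol at M06-2X/def2-TZVP, 28.8 kcal/mol at ωB97M-V/def2-TZVP: this step's barrier moves by 0.0 kcal/mol between the two. Eight of ten of the 50 steps of its class computed alike show a move between -0.7 kcal/mol and +0.2 kcal/mol, with a median of -0.2 kcal/mol: this step lies inside that span. The class's median move, -0.2 kcal/mol, is small: what counts on a next step of this class computed alike is the allowance: the barrier at M06-2X/def2-TZVP with the median added came within 0.5 kcal/mol of the barrier at ωB97M-V/def2-TZVP in eight of ten or more of these steps. This step's own sum, 28.6 kcal/mol, misses its barrier at ωB97M-V/def2-TZVP by 0.2 kcal/mol: within the allowance; with nothing added the two barriers lie 0.0 kcal/mol apart; this step is itself among the 50 steps counted.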